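A: We begin at the reactant end of the path, with the ring closed and every bond as drawn: `CCO[C:7]1=[CH:5][CH:8]=[CH:1][CH2:9][S:3](=O)(=O)[CH2:4]1>>CCO[C:7](/[CH:5]=[CH:8]\[CH:1]=[CH2:9])=[CH2:4].O=[S:3]=O`.

B: What is the step?

A: The step drawn here, read from left to right, is a cheletropic loss of sulfur dioxide from a 2,7-dihydrothiepine 1,1-dioxide to a hexa-1,3,5-triene whose middle double bond is cis along the chain.

B: Take me through the left side.

A: The ring has seven members. Going round, it runs S3, C4, C7, C5, C8, C1, C9 and back to S3. S3 carries two oxygens, C7 carries the ethoxy group, and the drawn double bonds are C7-C5 and C8-C1.

B: And the right side?

A: An open chain running C4, C7, C5, C8, C1, C9, with the ethoxy group still on C7, and beside it sulfur dioxide, which keeps both oxygens on S3. Two bonds break, C9-S3 and C4-S3. In the drawing, C9-C1, C8-C5 and C7-C4 rise to double bonds, while C1-C8 and C5-C7 drop to single bonds.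

B: So the two carbons on S3 differ. C4 is joined to C7, which bears the ethoxy group, and C9 is joined to C1, which bears a hydrogen.

A: Then we need numbers. What follows is electronic energy at B3LYP-D3(BJ)/def2-SVP in the gas phase wherever nothing else is named, with each barrier counted from the minimum at the reactant end of the path. Also, the bond orders are of Wiberg's kind, in the IAO basis.

B: Where does the transition state lie?

A: In the calculation, the transition state lies at 53% of the stretch of the path in which the bonds change.

B: Do C9-S3 and C4-S3 break together or one after the other?

A: Along the path C4-S3 lags behind C9-S3. The path runs in one stage.

B: At what share of the stretch is each bond half changed?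

A: C9-S3 is half changed at 36% of the stretch of the path in which the bonds change, and C4-S3 is half changed at 57% of that stretch.

B: Show me C9-S3 and C4-S3 in the middle of the stretch.

A: 50% into the stretch of the path in which the bonds change, the electronic energy at B3LYP-D3(BJ)/def2-SVP in the gas phase stands at 15.5 kcal/mol above the minimum at the reactant end of the path; C9-S3 is 2.47 Å long (bond order 0.24), C4-S3 is 2.07 Å long (0.49).

B: Which of the two is further along at the transition state?

A: At the transition state, C9-S3 is further along than C4-S3.

B: And how far have the two come by then, taken as a pair?

A: The two breaking bonds have made 58% of their change in bond order at the transition state, on average: by that measure (under 40% early, over 60% late) it is central; where it lies on the way, in per cent of the stretch, is another measure.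

B: How high is the barrier?

A: The climb comes out as a 15.5 kcal/mol barrier in electronic energy above the minimum at the reactant end of the path at B3LYP-D3(BJ)/def2-SVP in the gas phase. Beside it stands a 31.2 kcal/mol barrier in electronic energy above the minimum at the reactant end of the path at ωB97M-V/def2-TZVP//B3LYP-D3(BJ)/def2-SVP in the gas phase.

B: Now C9-S3 and C4-S3 once more, on the product side of the transition state.

A: 98% into the stretch of the path in which the bonds change, the electronic energy at B3LYP-D3(BJ)/def2-SVP in the gas phase stands at 11.2 kcal/mol above the minimum at the reactant end of the path; C9-S3 is 2.89 Å long (bond order 0.04), C4-S3 is 2.53 Å long (0.17). The point at 98% of that stretch is not the path's end: its energy stands 2.8 kcal/mol above the minimum at the product end of the path. The calculation gives an 8.4 kcal/mol reaction energy in electronic energy between the minima at the two ends of the path at B3LYP-D3(BJ)/def2-SVP in the gas phase. On the same geometries the more reliable ωB97M-V/def2-TZVP gives this step a reaction energy of +19.6 kcal/mol.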